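`[H]/N=[C:3](\C[CH:9]=[O:6])[C:4](=O)O`

In the reactant, the imine carbon C3 bears the imine nitrogen with its hydrogen, the carboxylic acid carbon C4 and a methylene group; that methylene group is joined to the aldehyde carbon C9, whose oxygen is O6: `[H]/N=[C:3](\C[CH:9]=[O:6])[C:4](=O)O>>[H]/N=[C:3]1\C[CH:9]1[O:6][C:4](=O)O`. In this step, as in every member of its class, a carbon-carbon bond forms, a carbon-oxygen bond forms, a carbon-carbon bond breaks and a carbon-oxygen double bond becomes a single bond; the members are steps that start from one molecule, all from two public data sets and recomputed here. Membership goes by the changing bonds and by which of them share an atom, not by what else the molecule bears; the largest member has 10 non-hydrogen atoms.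

Which atoms do the new bonds join? The reactant is an open chain of four carbons, with C4 at one end and C9 at the other. C3-C9 forms between the two carbons on either side of the methylene group. C4-O6 forms between the acid carbon and the aldehyde oxygen.

Which bonds give way? C4-C3 breaks, and this detaches the acid carbon from the imine carbon. C9-O6 drops to a single bond. At the saddle point the reacting atoms C3, C4, O6 and C9 form a ring of four atoms.

What is new in the product? A three-membered carbon ring now holds C3, C9 and the methylene carbon. C3 bears the imine nitrogen as its only group outside the ring. C9 bears a hydrogen and O6. C4 bears three oxygens, and O6 links it to the ring as a carbonate ester that still has its hydroxyl group.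

Both barriers are electronic energies in the gas phase, counted from the minimum at the reactant end of the path, on geometries from B3LYP-D3(BJ)/def2-SVP.

The barrier of this step: 99.7 kcal/mol at B3LYP-D3(BJ)/def2-SVP; 99.4 kcal/mol at ωB97M-V/def2-TZVP; the move, -0.3 kcal/mol. The class's own record, 119 steps computed alike: a median move of -0.3 kcal/mol, eight of ten from -3.0 kcal/mol to +3.2 kcal/mol: this step lies inside that span. The class's median move is small, -0.3 kcal/mol, so it is the allowance that counts; for a next step of this class computed alike, add the class's median to its barrier at B3LYP-D3(BJ)/def2-SVP and allow 3.5 kcal/mol either way for the barrier at ωB97M-V/def2-TZVP: in the class itself that held for eight of ten or more of the steps. This step's own barriers, 99.7 kcal/mol at B3LYP-D3(BJ)/def2-SVP and 99.4 kcal/mol at ωB97M-V/def2-TZVP, differ by 0.3 kcal/mol; once the median is added the distance is 0.0 kcal/mol (the sum: 99.4 kcal/mol): within the allowance. This step belongs to the 119 steps counted.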